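`[H]/N=C/[C:8](N)([C:4]#C)[C-:2]=[NH2+:13]>>[H]/N=C/[C:8](N)=[C:2](/[C:4]#C)[NH2:13]` is the first reaction and `[H]/[N:11]=[NH+:1]\[N:12]=[CH:5]\[O-]>>O=[C:5]=[N:12][NH:1][NH2:11]` is the second reaction. Do the barrier of the ethynyl shift from carbon to carbon and the barrier of the hydrogen shift from carbon to nitrogen lie close to each other, both in electronic energy and in free energy?

Take the first reaction and start with its reactant, `[H]/N=C/[C:8](N)([C:4]#C)[C-:2]=[NH2+:13]`. The hub is C8, a carbon with four single bonds and four different neighbours. One is a free amino group. One is an imine arm, a carbon with one hydrogen that is double-bonded to a nitrogen with one hydrogen. One is the ethynyl group, held through C4, with a terminal hydrogen at its other end. The fourth is C2, a carbon with just two neighbours: it carries a formal minus charge and a double bond to N13, whose two hydrogens go with a formal plus charge.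

C8-C4 breaks and C2-C4 forms, which means the whole ethynyl group steps from the hub onto the neighbouring carbon. C2-C8 rises to a double bond, and C2-N13 drops to a single bond. The product `[H]/N=C/[C:8](N)=[C:2](/[C:4]#C)[NH2:13]` has an alkene where the hub was, with an amino group on each alkene carbon, the imine arm on C8 and the alkyne on C2, and both formal charges are gone. N13 is now an ordinary amino nitrogen. At the saddle point C2, C4 and C8 form a ring of three atoms, and the changing bond to N13 lies outside that ring. Seven bonds to hydrogen stand in the reactant drawing, and each of them is still there in the product drawing, on the same atom.

Now the second reaction, whose reactant is `[H]/[N:11]=[NH+:1]\[N:12]=[CH:5]\[O-]`. It is an open chain of three nitrogens, one carbon and one oxygen. N11 at one end has one hydrogen and a double bond to N1; N1 has one hydrogen and a formal plus charge; N12 links N1 to C5 and is double-bonded to C5; C5 carries H5 and an oxygen with a formal minus charge. The drawing holds three bonds to hydrogen.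

C5-H5 breaks and N11-H5 forms: the hydrogen leaves the carbon and lands on the terminal nitrogen at the other end of the chain. N1-N11 drops to a single bond. The five atoms H5, C5, N12, N1 and N11 make up the ring at the saddle point. The product `O=[C:5]=[N:12][NH:1][NH2:11]` has an isocyanate group, with C5 double-bonded to oxygen on one side and to N12 on the other, hanging on a two-nitrogen unit in which N1 has one hydrogen and N11 two. The formal charges are gone here too.

Side by side, the drawings share several features. Each reactant is drawn with one plus and one minus charge and each product with none. In each, one group lets go of a carbon and is picked up by another atom of the same molecule, and a double bond to a positively charged nitrogen is drawn single at the end. The differences are plain too. What travels is a two-carbon alkyne unit in one case and a single hydrogen in the other. The alkyne unit goes to the atom next door, through a ring of three; the hydrogen goes to an atom several bonds away, through a ring of five. One skeleton is built on carbon and carries its nitrogens on the outside, the other is a run of nitrogens capped by a carbon and an oxygen. One ends with a diamino alkene, the other with an isocyanate.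

Read off the drawings, one or more of the bonds that form or break in the second reaction end at a hydrogen atom, in the first reaction none does; both start from one molecule and end as one. Each barrier is counted from the minimum at the reactant end of the path; all stand at ωB97M-V/def2-TZVP on geometries from B3LYP-D3(BJ)/def2-SVP in the gas phase. Temperature 298.15 K; zero-point and thermal terms from a frequency calculation at B3LYP-D3(BJ)/def2-SVP. The first reaction's barrier in kcal/mol: electronic energy 30.5; with zero-point energy 29.1; enthalpy 28.9; free energy (harmonic, 1 atm) 29.7; free energy (low modes after Grimme, 1 M) 29.5. From electronic energy to free energy, the second reaction's barrier in kcal/mol reads 31.3 (electronic energy), 28.7 (zero-point energy added), 28.3 (enthalpy), 29.1 (free energy, harmonic, 1 atm), 29.1 (free energy, low modes after Grimme, 1 M). A move of the standard state from 1 atm to 1 M changes neither free-energy barrier: one species goes in and one saddle point comes out in each reaction. Apart from the standard state, the last step moves the first reaction's barrier by -0.2 and the second's by 0.0 kcal/mol: the low modes' treatment after Grimme.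

For the ethynyl shift and the hydrogen shift, the two barriers lie within 1.0 kcal/mol of each other at both ends of the series, in electronic energy and in free energy (low modes after Grimme, 1 M). Where one shift moves a carbon group and the other a hydrogen, the calculation finds that zero-point energy shifts the second reaction's barrier by -2.6 and the first reaction's by -1.4 kcal/mol; 1.2 kcal/mol lies between the two steps, and the lower one is the second reaction's. Count the bonds to hydrogen off each starting drawing: above 2,500 cm-1 the first reaction has seven modes in the reactant and seven at the saddle point, the second three and two; in both the first count equals the number of bonds to hydrogen atoms. Sorted into the hydrogen stretches and the remainder, of the two zero-point steps the modes above 2,500 cm-1 give +0.4 in the first reaction and -4.0 kcal/mol in the second, 4.4 kcal/mol apart, the lower in the second reaction; all other modes together give -1.8 in the first and +1.4 kcal/mol in the second. Among pairs built like the ethynyl shift and the hydrogen shift, the zero-point step is the lower where a hydrogen is among the atoms whose bonds form or break, as in 79 of 100 pairs of this kind. The modes above 2,500 cm-1 are the stretches of the bonds to hydrogen; in the second reaction the hydrogen whose bond breaks has no such stretch at the saddle point, and that stretch's zero-point energy comes off the barrier. Placed among its own kind, carbon shifts through a ring of three, the first reaction's zero-point step, -1.4 kcal/mol, lies between the first and the last tenth of the 665 reactions from one molecule with no hydrogen among the atoms whose bonds form or break, whose changing bonds close a ring of three: median -1.8, first and last tenth -2.6 and -1.0 kcal/mol. Hydrogen shifts from carbon to nitrogen are the company of the nitrogen chain, and the second reaction's zero-point step, -2.6 kcal/mol, lies above the last tenth of the 624 reactions from one molecule, where a hydrogen goes from carbon to nitrogen: median -3.9, first and last tenth -4.9 and -3.1 kcal/mol.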